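`c1ccc([N-:3][N+:7]#[CH:6])cc1.Clc1cccc([C:9]#[N:4])c1`

Two bonds to make, C6-N4 and N3-C9, in `c1ccc([N-:3][N+:7]#[CH:6])cc1.Clc1cccc([C:9]#[N:4])c1>>Clc1cccc(-[c:9]2[n:3](-c3ccccc3)[n:7][cH:6][n:4]2)c1`. As drawn, from left to right, this step is a 1,3-dipolar cycloaddition of a nitrile imine to a cyano group. The nitrile imine `[CH:6]#[N+:7][N-:3]c1ccccc1` is a chain of three heavy atoms. N3 carries a phenyl group and the formal negative charge. N7 stands in the middle with the formal positive charge, joined to N3 by a single bond and to C6 by a triple bond. C6 is the terminal carbon and bears one hydrogen. The other molecule, `[N:4]#[C:9]c1cccc(Cl)c1`, is a benzene ring with a chlorine and a cyano group meta to each other. C9 is the cyano carbon, joined to the benzene ring, and N4 is the cyano nitrogen, with its triple bond to C9 as its one connection. Across the two molecules, the carbon end of the chain, C6, has to bond to the cyano nitrogen N4, and the nitrogen end of the chain, N3, has to bond to the cyano carbon C9. New in the product `Clc1cccc(-[c:9]2[n:4][cH:6][n:7][n:3]2-c2ccccc2)c1` is a five-membered ring of three nitrogens and two carbons. N3 now bears the phenyl group and C9 the chlorophenyl group, C6 has its hydrogen, and N4 and N7 carry no substituent. C6-N7 and N4-C9, drawn triple in the reactants, are ring bonds in the product, and neither formal charge remains. The class here is one where two molecules meet at the saddle point; the barriers stand above the separated molecules, and B3LYP-D3(BJ)/def2-SVP, gas phase, supplied energies, geometries and harmonic frequencies. At absolute zero the vibrations still hold energy, the zero-point energy; its change up to the saddle point corrects the electronic barrier. With zero-point energy the barrier of this step reads 3.8 kcal/mol, in electronic energy 3.1 kcal/mol: they differ by the correction, +0.7 kcal/mol. With 48 of the class's steps counted the median correction is +0.8 kcal/mol; four in five range from +0.5 kcal/mol to +1.3 kcal/mol; the step told here lies inside that range. Adding 0.8 kcal/mol to the electronic barrier of each of these steps gave the one with zero-point energy to within 0.5 kcal/mol in at least four cases in five: the margin to keep. 3.1 kcal/mol plus 0.8 kcal/mol makes 3.9 kcal/mol; computed: 3.8 kcal/mol; the gap, 0.1 kcal/mol, lies inside the margin.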